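Two bonds have to be made in `C[N-:9][N+:7]#[C:4]c1cccc(F)c1.C[N:1]=[CH2:5]>>C[N:9]1[N:7]=[C:4](c2cccc(F)c2)[N:1](C)[CH2:5]1`: C4-N1 and N9-C5. Which bonds have to break? None outright, going by the drawing: N1-C5 drops to a single bond and C4-N7 drops to a double bond, each keeping its atoms joined.

Check the atoms before trusting that count. C4 carries the ring with the fluorine and is joined by a triple bond to N7, which bears the formal positive charge. N9 bears a methyl group and the formal negative charge, and it is joined to N7. On the other partner, N1 bears a methyl group and C5 is the methylene end of the double bond. Read along the new connections: N9, N7, C4, N1, C5 and back to N9, so a ring of five atoms closes in the product. Neither formal charge remains in the product as drawn.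

The step drawn here, read from left to right, is a 1,3-dipolar cycloaddition of a nitrile imine to an imine.

What the drawing leaves open is the path itself: where its transition state lies, how high it stands, and whether the two new bonds change together or one after the other. Any answer needs its terms stated. Unless something else is named, an energy here is an electronic energy at B3LYP-D3(BJ)/def2-SVP in the gas phase and a barrier is counted from the complex of the two partners. Bond orders are Wiberg bond orders in the IAO basis.

Where, then, does the transition state lie? The transition state is reached at 23% of the stretch of the path in which the bonds change. How high is it? The climb comes out as a barrier of 6.2 kcal/mol at B3LYP-D3(BJ)/def2-SVP in the gas phase, in electronic energy, above the complex of the two partners. Beside it stands a barrier of 7.9 kcal/mol at ωB97M-V/def2-TZVP//B3LYP-D3(BJ)/def2-SVP in the gas phase, in electronic energy, above the complex of the two partners. Is the transition state early or late by the bond orders? Early or late is judged here by the bond orders: on average the two forming bonds have come 19% of their way at the transition state (early under 40%, late over 60%), which makes it early; the place on the way, in per cent of the stretch, is a second measure.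

Now the atoms themselves, taken pair by pair. How far apart do C4 and N1 stand, and N9 and C5? Once 25% of the stretch of the path in which the bonds change lies behind, the electronic energy at B3LYP-D3(BJ)/def2-SVP in the gas phase has come to 6.1 kcal/mol above the complex of the two partners; C4-N1 measures 2.11 Å (bond order 0.29), N9-C5 measures 2.50 Å (0.17).

Do those two bonds change together or one after the other? Along the path N9-C5 lags behind C4-N1. At which places on the path does each reach its halfway mark? C4-N1 is half changed at 36% of the stretch of the path in which the bonds change, while N9-C5 is half changed at 66% of that stretch. The path runs in two stages through a single transition state, with no minimum between them.

Turn to N9-C5, the new bond that closes the ring. Where do N9 and C5 stand near the close of the stretch, with C4 and N1 beside them? Once 98% of the stretch of the path in which the bonds change lies behind, the electronic energy at B3LYP-D3(BJ)/def2-SVP in the gas phase has come to 45.4 kcal/mol below the complex of the two partners; C4-N1 measures 1.43 Å (bond order 1.02), N9-C5 measures 1.52 Å (0.94). The path goes on beyond the point at 98% of that stretch: the energy there is still 8.9 kcal/mol above the minimum at the product end of the path. The calculation closes with a reaction energy of -54.3 kcal/mol at B3LYP-D3(BJ)/def2-SVP in the gas phase, in electronic energy, between the minima at the two ends of the path.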